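I look at the drawing first: `CC(C)(C)[N+:1](=[CH2:5])[O-:6].FC(F)(F)[CH:7]=[CH2:3]>>CC(C)(C)[N:1]1[CH2:5][CH2:3][C@H:7](C(F)(F)F)[O:6]1`. The tert-butyl group sits on N1, and N1 is bonded to both C5 and O6. N1 carries a formal plus charge and O6 a formal minus charge. C5 is a bare methylene end. On the other partner, the trifluoromethyl group sits on C7, and C3 is a bare methylene end.

As drawn, from left to right, this step is a 1,3-dipolar cycloaddition of a nitrone to an alkene.

Now I commit to the bonds. C5-C3 forms and O6-C7 forms in the same step. C5-N1 drops to a single bond, and C3-C7 drops to a single bond. N1, C5, C3, C7 and O6 end up in a ring of five atoms. The transition state I am looking at is the endo one.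

Next I ask how high the climb should be. The forecaster reasoned that the trifluoromethyl group would lower the alkene's empty orbital and speed the addition. It reasoned that a terminal nitrone with a tert-butyl group would be only a moderate dipole. From these two points the forecaster inferred a figure for the barrier. And the far side of the step? The forecaster reasoned that trading two pi bonds for two sigma bonds should run downhill. It assumed that the trifluoromethyl group would leave that balance nearly unchanged. The forecaster concluded with a figure for the reaction energy too.

Time to fix my terms. Unless something else is named, barriers are counted from the separated molecules and given in electronic energy, in the gas phase, at ωB97M-V/def2-TZVP//B3LYP-D3(BJ)/def2-SVP. I start from a 12.4 kcal/mol barrier above the separated molecules, in electronic energy at ωB97M-V/def2-TZVP//B3LYP-D3(BJ)/def2-SVP in the gas phase. On the height of this saddle point, the blind forecast of 16.0 kcal/mol for the barrier in electronic energy above the separated molecules at ωB97M-V/def2-TZVP//B3LYP-D3(BJ)/def2-SVP in the gas phase came out 3.6 kcal/mol too high.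

I move through the kinds of energy, one at a time. Zero-point energy comes in, and I write down a 13.9 kcal/mol barrier above the separated molecules, in electronic energy with zero-point energy at ωB97M-V/def2-TZVP//B3LYP-D3(BJ)/def2-SVP in the gas phase. The enthalpy of activation is the electronic climb with the zero-point, thermal and pressure-volume terms added in. For that kind I note a 13.2 kcal/mol barrier above the separated molecules, in enthalpy at ωB97M-V/def2-TZVP//B3LYP-D3(BJ)/def2-SVP in the gas phase. Harmonic free energy comes next, and I note a 27.5 kcal/mol barrier above the separated molecules, in free energy (harmonic, 1 atm) at ωB97M-V/def2-TZVP//B3LYP-D3(BJ)/def2-SVP in the gas phase. Changing the standard state, I take a 25.6 kcal/mol barrier above the separated molecules, in free energy (harmonic, 1 M) at ωB97M-V/def2-TZVP//B3LYP-D3(BJ)/def2-SVP in the gas phase. Treating the low modes, I have a 27.9 kcal/mol barrier above the separated molecules, in free energy (low modes after Grimme, 1 atm) at ωB97M-V/def2-TZVP//B3LYP-D3(BJ)/def2-SVP in the gas phase. With both changes in place, I arrive at a 26.0 kcal/mol barrier above the separated molecules, in free energy (low modes after Grimme, 1 M) at ωB97M-V/def2-TZVP//B3LYP-D3(BJ)/def2-SVP in the gas phase.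

Now I keep the geometries and change the method. With the saddle point and the minima on both sides kept as optimised at B3LYP-D3(BJ)/def2-SVP, the barrier in electronic energy above the separated molecules in the gas phase comes to 5.3 kcal/mol at B3LYP-D3(BJ)/def2-SVP, 12.1 kcal/mol at B3LYP-D3(BJ)/def2-TZVP, 13.9 kcal/mol at ωB97X-D/def2-TZVP and 12.4 kcal/mol at ωB97M-V/def2-TZVP. I compare each with the geometry's own level. Going from B3LYP-D3(BJ)/def2-SVP to B3LYP-D3(BJ)/def2-TZVP//B3LYP-D3(BJ)/def2-SVP, in electronic energy in the gas phase, raises the barrier, counted from the separated molecules, by 6.8 kcal/mol. Likewise, going from B3LYP-D3(BJ)/def2-SVP to ωB97X-D/def2-TZVP//B3LYP-D3(BJ)/def2-SVP, in electronic energy in the gas phase, raises the barrier, counted from the separated molecules, by 8.6 kcal/mol.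

Last, I follow the step to its end. The path shows a -25.3 kcal/mol reaction energy between the minima at the two ends of the path, in electronic energy at B3LYP-D3(BJ)/def2-SVP in the gas phase. It also shows a -30.9 kcal/mol reaction energy between the minima at the two ends of the path, in electronic energy at ωB97M-V/def2-TZVP//B3LYP-D3(BJ)/def2-SVP in the gas phase. The two sides have a -36.0 kcal/mol reaction energy between the separate, relaxed molecules of the two sides, in electronic energy at ωB97M-V/def2-TZVP//B3LYP-D3(BJ)/def2-SVP in the gas phase. The blind forecast of -31.0 kcal/mol for the reaction energy in electronic energy between the separate, relaxed molecules of the two sides at ωB97M-V/def2-TZVP//B3LYP-D3(BJ)/def2-SVP in the gas phase came out 5.0 kcal/mol too high.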